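Start with the atoms that have to react: `N#C/[CH:1]=[CH:3]/[CH:4]=[CH2:5].CN(C)C(=O)[C:6]#[CH:8]>>CN(C)C(=O)[C:6]1=[CH:8][C@@H:1](C#N)[CH:3]=[CH:4][CH2:5]1`. On the open chain, C1 carries the cyano group and C5 is a bare methylene end. On the alkyne, C6 carries the dimethylamide carbonyl group and C8 carries a hydrogen. The new bonds are C5-C6 and C1-C8. Along the chain, C4-C3 rises to a double bond, and C3-C1 and C5-C4 each drop to a single bond; in the alkyne, C6-C8 drops from a triple to a double bond. The product holds a six-membered ring made of carbon atoms alone.

The step drawn here, read from left to right, is a Diels-Alder reaction with an alkyne as the dienophile.

Turning an acyl group about its bond to the alkyne carbon can give more than one saddle point, and only one of them is given here, so its barrier is not shown to be the lowest; a check of eight reactions of amide, aldehyde, trifluoromethyl ketone and diester alkynes (b3lyp-d3bj with def2-svp, up to five starts each) found two to four, the two lowest about the same in height on six, close on two.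

What should such a pair do? The forecaster reasoned that both partners were electron-poor. It expected the amide carbonyl to make the alkyne a reasonable acceptor, but it thought the cyano-bearing partner a sluggish donor. The forecaster argued that a linear alkyne would have to bend more on the way to the transition state. It reasoned that both points would add to the barrier of a modestly activated pair. The forecaster reasoned that trading two pi bonds for two sigma bonds would be strongly exothermic. It expected an alkyne to release more than an alkene because an alkyne pi bond is weaker.

Those are the ideas; energies can now be attached to them. For all that comes next, the level is ωB97M-V/def2-TZVP//B3LYP-D3(BJ)/def2-SVP in the gas phase, the energies are given in electronic energy and a barrier is counted from the separated molecules, unless something else is named.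

How high is the saddle point? The calculation gives a barrier that comes to 18.5 kcal/mol in electronic energy above the separated molecules at ωB97M-V/def2-TZVP//B3LYP-D3(BJ)/def2-SVP in the gas phase. The blind forecast of 21.0 kcal/mol for the barrier in electronic energy above the separated molecules at ωB97M-V/def2-TZVP//B3LYP-D3(BJ)/def2-SVP in the gas phase proved 2.5 kcal/mol too high.

From where should the climb be counted? The separated molecules offer one zero, and the minimum at the reactant end of the path, where the two partners sit as a complex, offers another. Taken from that complex, the same saddle point has a barrier that comes to 23.5 kcal/mol in electronic energy above the complex of the two partners at ωB97M-V/def2-TZVP//B3LYP-D3(BJ)/def2-SVP in the gas phase. The gap between the two zeros can also be read on the level that produced the geometries. There, counted from the complex of the two partners the barrier in electronic energy at B3LYP-D3(BJ)/def2-SVP in the gas phase is 7.6 kcal/mol higher than counted from the separated molecules. The depth of the complex is no sharp number here: in a double-zeta basis close partners borrow each other's basis functions, and that lowers both the complex and the transition state by a few kcal/mol against the separated molecules.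

What do other methods make of the same structures? Level after level on the same structures (the saddle point and the minima on both sides, from B3LYP-D3(BJ)/def2-SVP), the barrier in electronic energy above the separated molecules in the gas phase reads 13.5 kcal/mol at B3LYP-D3(BJ)/def2-SVP, 12.8 kcal/mol at B3LYP-D3(BJ)/6-31G(d), 16.9 kcal/mol at M06-2X/6-311+G(d,p), 15.8 kcal/mol at M06-2X/6-31G(d) and 18.5 kcal/mol at ωB97M-V/def2-TZVP. Each of these values can then be read against the level of the geometries. Staying with that functional, going from B3LYP-D3(BJ)/def2-SVP to B3LYP-D3(BJ)/6-31G(d)//B3LYP-D3(BJ)/def2-SVP, in electronic energy in the gas phase, moves the barrier, counted from the separated molecules, by 0.7 kcal/mol: the two values count as about the same. Changing the functional, going from B3LYP-D3(BJ)/def2-SVP to M06-2X/6-31G(d)//B3LYP-D3(BJ)/def2-SVP, in electronic energy in the gas phase, raises the barrier, counted from the separated molecules, by 2.3 kcal/mol. With that functional's other basis set, going from B3LYP-D3(BJ)/def2-SVP to M06-2X/6-311+G(d,p)//B3LYP-D3(BJ)/def2-SVP, in electronic energy in the gas phase, raises the barrier, counted from the separated molecules, by 3.4 kcal/mol.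

Solvent comes last, through continuum models. The barrier, counted from the separated molecules, rises by 1.1 kcal/mol on the way from the gas phase into the SMD (solvation model based on density) continuum model of toluene, at B3LYP-D3(BJ)/def2-SVP, in electronic energy. A second solvent appears in two models: the barrier, counted from the separated molecules, rises by 1.6 kcal/mol on the way from the gas phase into the SMD (solvation model based on density) continuum model of acetonitrile, at B3LYP-D3(BJ)/def2-SVP, in electronic energy, and the barrier, counted from the separated molecules, rises by 2.0 kcal/mol on the way from the gas phase into a conductor-like polarizable continuum model of acetonitrile, at B3LYP-D3(BJ)/def2-SVP, in electronic energy.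

Where does the step lead? The two sides differ by a -61.3 kcal/mol reaction energy in electronic energy between the separate, relaxed molecules of the two sides at ωB97M-V/def2-TZVP//B3LYP-D3(BJ)/def2-SVP in the gas phase. The blind forecast of -48.0 kcal/mol for the reaction energy in electronic energy between the separate, relaxed molecules of the two sides at ωB97M-V/def2-TZVP//B3LYP-D3(BJ)/def2-SVP in the gas phase proved 13.3 kcal/mol too high. The path itself ends with a -56.2 kcal/mol reaction energy in electronic energy between the minima at the two ends of the path at ωB97M-V/def2-TZVP//B3LYP-D3(BJ)/def2-SVP in the gas phase. The geometry level has a -53.4 kcal/mol reaction energy in electronic energy between the minima at the two ends of the path at B3LYP-D3(BJ)/def2-SVP in the gas phase.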